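As drawn in `C[N+:2](=[CH2:5])[N-:8]C(=O)c1ccccc1.[CH:6]#[CH:3]>>C[N:2]1[CH2:5][CH:6]=[CH:3][N:8]1C(=O)c1ccccc1`, a methyl group sits on N2, a benzoyl group sits on N8 through its carbonyl carbon, and C5 is a methylene end with two hydrogens. N2 stands between C5 and N8 in a chain of three atoms: it carries a formal positive charge and a double bond to C5, while N8 carries a formal negative charge and a single bond to N2. A phenyl ring is joined to the carbonyl carbon. The partner is ethyne, in which C3 and C6 are joined by a triple bond and each bears one hydrogen, with no substituent on either carbon. The two ends of the chain attach to the two alkyne carbons: C5-C6 forms at one end, N8-C3 forms at the other, C5-N2 drops to a single bond and C6-C3 drops to a double bond. The product holds a new five-membered ring with two adjacent nitrogens and one carbon-carbon double bond, and neither nitrogen in it bears a formal charge. C5 is now a ring methylene, and N8 bears C3 beside its benzoyl group.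

A card (the numbers of one class's reactions, counted together) of this reaction's class rests on 30 reactions that we have computed ourselves; each is, as drawn, a 1,3-dipolar cycloaddition of an azomethine imine to an alkyne; without exception they pair an azomethine imine with ethyne or a disubstituted alkyne. Measured from the separated molecules, every barrier here is an electronic energy at ωB97M-V/def2-TZVP//B3LYP-D3(BJ)/def2-SVP in the gas phase. From 8.5 kcal/mol to 13.8 kcal/mol run the middle eight tenths of the card's barriers; the median of all is 11.4 kcal/mol. The card's test on itself: each member is left out in turn and given the median of the others; the mean absolute error is 1.9 kcal/mol, and 53% of the estimates lie within two kcal/mol. Without this reaction in the count the card's median, its estimate, is 11.5 kcal/mol. The barrier that the calculation finds for this reaction is 9.2 kcal/mol. The range of eight in ten of the card's barriers has this one inside it. The estimate came out 2.3 kcal/mol too high, a miss about as large as the card's mean error of 1.9 kcal/mol. At the saddle point, C5-C6 measures 2.11 Å to 2.28 Å in eight of ten of the card's reactions, 2.17 Å by the card's estimate and 2.17 Å in the calculation; N8-C3 measures 2.30 Å to 2.55 Å in eight of ten of the card's reactions, 2.40 Å by the card's estimate and 2.39 Å in the calculation.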